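`[nH]1c[c:7]([c:1](-[c:6]2[cH:2]cc(Cl)c[c:8]2[Cl:9])[n:4]1)/C=[N:3]/N1C(=S)NC(=O)/C1=C/C(OC)=O`

Around the bond C1-C6 the neighbours are a pyrazole, whose other nitrogen carries a hydrogen, and a benzene ring with a chlorine on the carbon opposite C6. Here is the whole molecule: `[nH]1c[c:7]([c:1](-[c:6]2[cH:2]cc(Cl)c[c:8]2[Cl:9])[n:4]1)/C=[N:3]/N1C(=S)NC(=O)/C1=C/C(OC)=O`. No bond forms or breaks: this is the passage of two linked aromatic rings through one plane. Of the four atoms beside the axis, C7 bears an alkene or imine carbon, N4 is bare, C8 bears a chlorine and C2 bears a hydrogen. Follow the arm from C7: its first carbon is double-bonded to N3, and N3 is bonded to a nitrogen of a thiohydantoin ring. That ring holds a thiocarbonyl, a carbonyl and a nitrogen with hydrogen, and its last carbon carries an exocyclic alkene ending in a methyl ester. This long arm is the group I keep my eye on, as it hangs from the pyrazole beside the axis.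

The coordinates and energies were produced by a neural network potential, OrbMol v2. Going through the plane brings C7 past C2 and N4 past C8. The drawing leaves several things open. How far do the ring planes swing on the way through? How near does N3 come to H2 as the arm goes by, and what does N4 meet on the opposite edge? Does the angle at C1 open up to make room, and does the bond C1-C6 itself stretch? What does the passage cost, and do the start and end sit level?

The angle between the two ring planes goes from about 60° before the turn to 1° at the saddle point and to about 65° after the turn. The torsion angle C7-C1-C6-C8 is 179° in the transition structure. Where C7 passes C2, N3···H2 closes to 1.99 Å at the saddle point. On the edge where N4 faces C8, the closest contact at the transition state is N4···Cl9 at 2.86 Å. The potential imitates ωB97M-V in def2-TZVPD. At the saddle point the angle C7-C1-C6 comes to 131°; it is 129° before the turn and 128° after the turn. C1-C6 is 1.48 Å at all three points. That completes the shape, and the energy comes next.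

Barriers count from the starting minimum, in gas-phase electronic energy, if nothing else is said. The passage takes a climb of 8.3 kcal/mol in electronic energy to the saddle point, and it carries a free energy barrier of 9.4 kcal/mol at 298 K (Grimme's treatment of low modes). The path was followed from one starting conformer. The end minus the start comes to 0.9 kcal/mol in electronic energy, and the two count as level. In free energy at 298 K, the end minus the start is 1.0 kcal/mol. The passage with C7 facing C8 was not computed.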